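The question is how the step `Brc1ccc(/[C:2]([CH3:1])=[CH:9]/[CH:4]=[O:3])cc1>>Brc1ccc([C:2](=[CH2:1])/[CH:9]=[CH:4]\[OH:3])cc1` runs from its reactant end to its product end, and how high its barrier stands.

In the reactant `[CH3:1]/[C:2](=[CH:9]\[CH:4]=[O:3])c1ccc(Br)cc1`, C2 carries the methyl carbon C1 and a para-bromophenyl ring, and C2 is doubly bonded to C9. C9 is joined to C4, the aldehyde carbon, and C4 is doubly bonded to O3. H1 is one of the methyl hydrogens on C1. In the product `[CH2:1]=[C:2](/[CH:9]=[CH:4]\[OH:3])c1ccc(Br)cc1`, C1 is a methylene end on C2, C9 and C4 are doubly bonded, and O3 carries the former H1 as a hydroxyl group. So H1-O3 forms and H1-C1 breaks. C1-C2 rises to a double bond, and C9-C4 rises to a double bond. C2-C9 drops to a single bond, and C4-O3 drops to a single bond.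

The step drawn here, read from left to right, is a [1,5] sigmatropic shift of hydrogen from a methyl group, cis to the carbonyl group, to the oxygen of an enone or enal, giving a dienol.

The forecaster reasoned that H1 would cross a cyclic arrangement of C1, C2, C9, C4 and O3 in one motion. It expected no intermediate, only a path that would rise once to a saddle and fall. The forecaster expected the breaking of H1-C1 and the forming of H1-O3 to advance in step. The forecaster reasoned that the dienol would give up a strong carbonyl double bond and should lie above the reactant. The forecaster argued that so uphill a step would place the transition state late. The forecaster thought that the barrier would start from the range of thermal hydrogen shifts onto a carbonyl oxygen and would be raised further by that uphill balance.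

Now the path. Unless the sentence names something else, read every energy as electronic energy at B3LYP-D3(BJ)/def2-SVP in the gas phase and every barrier as measured from the minimum at the reactant end of the path. By bond order is meant the Wiberg bond order in the IAO basis, by charge the IAO charge.

For H1 between C1 and O3, 3% of the way along the stretch of the path in which the bonds change, the electronic energy at B3LYP-D3(BJ)/def2-SVP in the gas phase lies 9.5 kcal/mol above the minimum at the reactant end of the path; H1-O3 measures 1.81 Å (bond order 0.05), H1-C1 measures 1.10 Å (0.87).

Where does the transition state lie? 42% of the stretch of the path in which the bonds change lies before the transition state. The blind forecast that the transition state would be late does not hold: early or late is judged here by the bond orders: on average the two forming and breaking bonds have come 53% of their way at the transition state (early under 40%, late over 60%), which makes it central; the place on the way, in per cent of the stretch, is a second measure.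

How far has each of H1-C1 and H1-O3 come at that saddle? At the transition state, H1-C1 and H1-O3 are about equally far along.

Now the sequence. The blind forecast that the two bonds would change together along the path is left without a verdict here.

As for the shape of the path, the forecast that the path would run in one stage holds: the path has a single stage.

The climb to the transition state comes to a barrier of 28.0 kcal/mol above the minimum at the reactant end of the path, in electronic energy at ωB97M-V/def2-TZVP//B3LYP-D3(BJ)/def2-SVP in the gas phase. Beside it stands a barrier of 26.2 kcal/mol above the minimum at the reactant end of the path, in electronic energy at B3LYP-D3(BJ)/def2-SVP in the gas phase. The blind forecast of 39.0 kcal/mol for the barrier in electronic energy above the minimum at the reactant end of the path at B3LYP-D3(BJ)/def2-SVP in the gas phase was 12.8 kcal/mol too high.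

The atoms to look at next are again H1, C1 and O3. 97% of the way along the stretch of the path in which the bonds change, the electronic energy at B3LYP-D3(BJ)/def2-SVP in the gas phase lies 13.4 kcal/mol above the minimum at the reactant end of the path; H1-O3 measures 0.98 Å (bond order 0.77), H1-C1 measures 1.91 Å (0.07).

The point at 97% of that stretch is not the path's end: its energy stands 3.4 kcal/mol above the minimum at the product end of the path. The step has a reaction energy that comes to 10.0 kcal/mol between the minima at the two ends of the path, in electronic energy at B3LYP-D3(BJ)/def2-SVP in the gas phase.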